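`F[C:4]([CH:1]=[CH2:8])=[CH2:5].COC(=O)[C:7](F)=[CH2:9]`

Two new single bonds have to be made, C8-C9 and C5-C7. No bond is broken outright. C8-C1 drops to a single bond, C4-C5 drops to a single bond, C9-C7 drops to a single bond, and C1-C4 rises to a double bond.

Which molecules bring these atoms? The diene `F[C:4]([CH:1]=[CH2:8])=[CH2:5]` carries C8, C1, C4 and C5, with a fluorine on C4. The alkene `COC(=O)[C:7](F)=[CH2:9]` carries C9 and C7, and C7 bears both a fluorine and the methyl ester group. The methylene end C8 meets the methylene end C9, while C5 meets the substituted carbon C7.

What comes out? The product is `COC(=O)[C@:7]1(F)[CH2:5][C:4](F)=[CH:1][CH2:8][CH2:9]1`, a cyclohexene in which C7 has become a stereocentre holding fluorine, the ester group and two ring carbons.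

What does the saddle point look like? The reacting atoms form a ring of six atoms there, the diene is s-cis, and the approach is endo.

Where do the geometries come from? The saddle point and the minima on both sides were optimised once, and all other levels are single points on those structures. As a convention for what follows, the level is B3LYP-D3(BJ)/def2-SVP in the gas phase and the energies are given in electronic energy, unless something else is named; a barrier is counted from the separated molecules.

How high is the barrier at the geometry's own level? The optimisation yields a barrier in electronic energy above the separated molecules at B3LYP-D3(BJ)/def2-SVP in the gas phase that comes to 12.6 kcal/mol.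

What does the same saddle point cost at the other levels? The single point with the other double-zeta basis set delivers a barrier in electronic energy above the separated molecules at B3LYP/6-31G(d)//B3LYP-D3(BJ)/def2-SVP in the gas phase that comes to 21.5 kcal/mol. With the range-separated functional one obtains a barrier in electronic energy above the separated molecules at ωB97X-D/def2-SVP//B3LYP-D3(BJ)/def2-SVP in the gas phase that comes to 16.9 kcal/mol. Its triple-zeta counterpart has a barrier in electronic energy above the separated molecules at ωB97X-D/def2-TZVP//B3LYP-D3(BJ)/def2-SVP in the gas phase that comes to 20.7 kcal/mol.

What is the energy of the whole step? At the geometry's own level the calculation finds a reaction energy in electronic energy between the separate, relaxed molecules of the two sides at B3LYP-D3(BJ)/def2-SVP in the gas phase that comes to -47.5 kcal/mol. The second level in the list has a reaction energy in electronic energy between the separate, relaxed molecules of the two sides at B3LYP/6-31G(d)//B3LYP-D3(BJ)/def2-SVP in the gas phase that comes to -40.4 kcal/mol. The third comes with a reaction energy in electronic energy between the separate, relaxed molecules of the two sides at ωB97X-D/def2-SVP//B3LYP-D3(BJ)/def2-SVP in the gas phase that comes to -55.0 kcal/mol. For the fourth there is a reaction energy in electronic energy between the separate, relaxed molecules of the two sides at ωB97X-D/def2-TZVP//B3LYP-D3(BJ)/def2-SVP in the gas phase that comes to -48.1 kcal/mol.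

How far does each barrier stand from that of the geometry's own level? In the same order of levels, set against B3LYP-D3(BJ)/def2-SVP, B3LYP/6-31G(d)//B3LYP-D3(BJ)/def2-SVP raises the barrier, counted from the separated molecules, by 8.9 kcal/mol, both in electronic energy in the gas phase. Set against B3LYP-D3(BJ)/def2-SVP, ωB97X-D/def2-SVP//B3LYP-D3(BJ)/def2-SVP raises the barrier, counted from the separated molecules, by 4.3 kcal/mol, both in electronic energy in the gas phase. Set against B3LYP-D3(BJ)/def2-SVP, ωB97X-D/def2-TZVP//B3LYP-D3(BJ)/def2-SVP raises the barrier, counted from the separated molecules, by 8.1 kcal/mol, both in electronic energy in the gas phase.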